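I start with the bonds to make and break in `F/[CH:9]=[CH:1]/[CH:7]=[CH2:3].O=C[C:5](Cl)=[CH2:8]>>O=C[C@:5]1(Cl)[CH2:3][CH:7]=[CH:1][C@@H:9](F)[CH2:8]1`. C3-C5 forms. C9-C8 forms. I count two new bonds. C3-C7 drops to a single bond. C1-C9 drops to a single bond. C5-C8 drops to a single bond. C7-C1 rises to a double bond. The step drawn here, read from left to right, is a Diels-Alder reaction.

Now the product as drawn. Its ring has six atoms: C5, C3, C7, C1, C9 and C8. C9 carries the fluorine. C5 carries the chlorine and the formyl group. At the saddle point the reacting atoms form a ring of six atoms, and the shape is exo, with the formyl group s-cis to the reacting C5-C8 double bond.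

The saddle point and the minima on both sides were optimised at B3LYP-D3(BJ)/def2-SVP. Every other level is a single point on those geometries. I fix that and go on to the open questions. How far does the barrier differ from level to level? Which way does each shift go? What happens to the reaction energy across the same levels?

Unless something else is named, an energy here is an electronic energy at B3LYP-D3(BJ)/def2-SVP in the gas phase and a barrier is counted from the separated molecules.

I take the shifts in order. When I change the basis set alone, with B3LYP-D3(BJ)/def2-SVP as the reference, B3LYP-D3(BJ)/6-31G(d)//B3LYP-D3(BJ)/def2-SVP moves the barrier, counted from the separated molecules, by no more than 0.4 kcal/mol, in electronic energy in the gas phase: the two values count as about the same. With a second basis set in its place, with B3LYP-D3(BJ)/def2-SVP as the reference, B3LYP-D3(BJ)/def2-TZVP//B3LYP-D3(BJ)/def2-SVP gives a barrier, counted from the separated molecules, that is 3.4 kcal/mol higher, in electronic energy in the gas phase. Now I swap the functional and keep the reference basis set: with B3LYP-D3(BJ)/def2-SVP as the reference, PBE0-D3(BJ)/def2-SVP//B3LYP-D3(BJ)/def2-SVP gives a barrier, counted from the separated molecules, that is 1.9 kcal/mol lower, in electronic energy in the gas phase. Then I swap both: with B3LYP-D3(BJ)/def2-SVP as the reference, PBE0-D3(BJ)/def2-TZVP//B3LYP-D3(BJ)/def2-SVP moves the barrier, counted from the separated molecules, by no more than 0.6 kcal/mol, in electronic energy in the gas phase: the two values count as about the same. One level remains, with a third functional: with B3LYP-D3(BJ)/def2-SVP as the reference, ωB97X-D/def2-TZVP//B3LYP-D3(BJ)/def2-SVP gives a barrier, counted from the separated molecules, that is 8.0 kcal/mol higher, in electronic energy in the gas phase.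

So how high is each barrier itself? I write them down in the same order of levels, reference in front: on the geometries optimised at B3LYP-D3(BJ)/def2-SVP, the saddle point's and those of the minima on both sides, the barrier in electronic energy above the separated molecules in the gas phase comes to 9.9 kcal/mol at B3LYP-D3(BJ)/def2-SVP, 9.5 kcal/mol at B3LYP-D3(BJ)/6-31G(d), 13.3 kcal/mol at B3LYP-D3(BJ)/def2-TZVP, 8.0 kcal/mol at PBE0-D3(BJ)/def2-SVP, 10.5 kcal/mol at PBE0-D3(BJ)/def2-TZVP and 17.9 kcal/mol at ωB97X-D/def2-TZVP.

Now the reaction energies, in that order again.

I begin with a -46.8 kcal/mol reaction energy at B3LYP-D3(BJ)/def2-SVP in the gas phase, in electronic energy, between the separate, relaxed molecules of the two sides. Beside it I write a -47.1 kcal/mol reaction energy at B3LYP-D3(BJ)/6-31G(d)//B3LYP-D3(BJ)/def2-SVP in the gas phase, in electronic energy, between the separate, relaxed molecules of the two sides. Then comes a -40.1 kcal/mol reaction energy at B3LYP-D3(BJ)/def2-TZVP//B3LYP-D3(BJ)/def2-SVP in the gas phase, in electronic energy, between the separate, relaxed molecules of the two sides. Next I note a -56.0 kcal/mol reaction energy at PBE0-D3(BJ)/def2-SVP//B3LYP-D3(BJ)/def2-SVP in the gas phase, in electronic energy, between the separate, relaxed molecules of the two sides. The list goes on with a -50.3 kcal/mol reaction energy at PBE0-D3(BJ)/def2-TZVP//B3LYP-D3(BJ)/def2-SVP in the gas phase, in electronic energy, between the separate, relaxed molecules of the two sides. I end with a -46.6 kcal/mol reaction energy at ωB97X-D/def2-TZVP//B3LYP-D3(BJ)/def2-SVP in the gas phase, in electronic energy, between the separate, relaxed molecules of the two sides.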